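Which bonds change in this one molecule, and how high is the barrier of its step?

Take the drawing first, `C[C:6](=O)[C@@H:3](C)N[CH:7]=[C:9](C)C>>C[C:6](=O)[C:9](C)(C)[C@H:7]1N[C@@H:3]1C`: an acetyl group and a methyl group sit on C3, two methyl groups sit on C9, and the nitrogen links C3 to C7. The steps classed with this one are steps that start from one molecule, taken from a public data set and computed anew; they share one pattern of bonds with it: two carbon-carbon bonds form, a carbon-carbon bond breaks and a carbon-carbon double bond becomes a single bond. The sorting looks at the changing bonds and at which of them share an atom, at nothing beyond in the molecule; the members hold up to 10 non-hydrogen atoms.

Now to this one molecule. It is an open chain with no ring, and C3 is a stereocentre as drawn. C3 carries one hydrogen, C7 carries one, and the nitrogen carries one. C6 is the carbonyl carbon of the acetyl group, bonded to C3 and bearing the oxygen and a methyl group. C7 and C9 are the two ends of the carbon-carbon double bond. Four carbons react: C3, C6, C7 and C9.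

C3-C6 breaks. C6-C9 forms, and C3-C7 forms. C9-C7 drops to a single bond. At the saddle point the reacting atoms form a ring of four atoms, with C3, C7, C9 and C6 in turn round it.

The product has a new ring of three atoms, made up of the nitrogen, C3 and C7, and both of these carbons are stereocentres as drawn. The ring carbon C3 bears a methyl group, and the ring carbon C7 bears C9 as its substituent. C9 now bears the acetyl group beside its two methyl groups, and it has four carbon neighbours.

In this class one molecule passes through the saddle point; its barriers here are measured from the minimum at the reactant end of the path, at B3LYP-D3(BJ)/def2-SVP, gas phase, on that level's own geometries and harmonic frequencies. Zero-point energy is what a molecule's vibrations keep at absolute zero; a barrier takes in its change from starting point to saddle point. With zero-point energy the barrier of this step reads 76.3 kcal/mol, in electronic energy 77.6 kcal/mol: they differ by the correction, -1.3 kcal/mol. 257 steps counted for the class: a median correction of -2.0 kcal/mol, four in five between -3.1 kcal/mol and -1.3 kcal/mol; this step's correction lies at the upper end of that range. With only the electronic barrier of a further step in hand: take off 2.0 kcal/mol, keep 1.1 kcal/mol as margin; at least four of five counted steps lay inside. Applied here the rule yields 75.6 kcal/mol, the calculation 76.3 kcal/mol; that leaves 0.7 kcal/mol, which is inside the margin.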